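In `F[C@H:5]([CH:4]=[CH2:1])[C@@H:8](F)[CH:2]=[CH2:3]>>F/[CH:5]=[CH:4]\[CH2:1][CH2:3]/[CH:2]=[CH:8]\F`, the bond C1-C3 has to be made and the bond C5-C8 has to be broken. What else has to change before the drawn product is reached? C4-C5 rises to a double bond, C8-C2 rises to a double bond, C1-C4 drops to a single bond, and C2-C3 drops to a single bond. Each fluorine stays on its carbon, C5 and C8. As drawn, from left to right, this step is a Cope rearrangement.

What has to be known about the saddle point itself? Its shape, to begin with: the reacting atoms form a ring of six atoms, and they lie roughly as in the boat form of cyclohexane, not as in its chair form. The next questions concern the energy. How high is the barrier, from what zero is it counted, and does the figure stay the same when the level or the medium changes?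

A height means nothing until its terms are stated: what follows is electronic energy at ωB97M-V/def2-TZVP on geometries from B3LYP-D3(BJ)/def2-SVP in the gas phase, with each barrier counted from the reactant at its lowest located minimum, wherever nothing else is named. The calculation gives the step a barrier of 51.3 kcal/mol above the reactant at its lowest located minimum, in electronic energy at ωB97M-V/def2-TZVP//B3LYP-D3(BJ)/def2-SVP in the gas phase.

The reactant is a single molecule. What of the minimum at the reactant end of the path, which is a starting point of its own? Counted from there, the step has a barrier of 51.3 kcal/mol above the minimum at the reactant end of the path, in electronic energy at ωB97M-V/def2-TZVP//B3LYP-D3(BJ)/def2-SVP in the gas phase.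

Now the level: what does each one give on identical structures? Level after level on the same structures (the saddle point and the minima on both sides, from B3LYP-D3(BJ)/def2-SVP), the barrier in electronic energy above the reactant at its lowest located minimum in the gas phase reads 42.1 kcal/mol at B3LYP-D3(BJ)/def2-SVP, 44.9 kcal/mol at B3LYP/6-31G(d), 44.7 kcal/mol at PBE0-D3(BJ)/def2-TZVP and 51.3 kcal/mol at ωB97M-V/def2-TZVP.

How large is each change against the level of the geometries? In electronic energy in the gas phase, the change from B3LYP-D3(BJ)/def2-SVP to B3LYP/6-31G(d)//B3LYP-D3(BJ)/def2-SVP raises the barrier, counted from the reactant at its lowest located minimum, by 2.8 kcal/mol. For the other hybrid comparison, in electronic energy in the gas phase, the change from B3LYP-D3(BJ)/def2-SVP to PBE0-D3(BJ)/def2-TZVP//B3LYP-D3(BJ)/def2-SVP raises the barrier, counted from the reactant at its lowest located minimum, by 2.6 kcal/mol.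

Does a surrounding continuum move the barrier? The barrier, counted from the reactant at its lowest located minimum, moves by 0.6 kcal/mol on the way from the gas phase into a conductor-like polarizable continuum model of acetonitrile, at B3LYP-D3(BJ)/def2-SVP, in electronic energy: the two values count as about the same. A second model of that solvent stands beside it: the barrier, counted from the reactant at its lowest located minimum, moves by 0.7 kcal/mol on the way from the gas phase into the SMD (solvation model based on density) continuum model of acetonitrile, at B3LYP-D3(BJ)/def2-SVP, in electronic energy: the two values count as about the same. A second solvent receives the same two treatments. The barrier, counted from the reactant at its lowest located minimum, moves by 0.3 kcal/mol on the way from the gas phase into a conductor-like polarizable continuum model of toluene, at B3LYP-D3(BJ)/def2-SVP, in electronic energy: the two values count as about the same. Alongside it, the barrier, counted from the reactant at its lowest located minimum, moves by 0.2 kcal/mol on the way from the gas phase into the SMD (solvation model based on density) continuum model of toluene, at B3LYP-D3(BJ)/def2-SVP, in electronic energy: the two values count as about the same.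

Where does the step lead? The step has a -0.6 kcal/mol reaction energy between the minima at the two ends of the path, in electronic energy at ωB97M-V/def2-TZVP//B3LYP-D3(BJ)/def2-SVP in the gas phase. The path also has a -2.2 kcal/mol reaction energy between the minima at the two ends of the path, in electronic energy at B3LYP-D3(BJ)/def2-SVP in the gas phase.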